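In the reactant `CCC[B:9](CCC)[CH2:5][C:1](C)=[O:8]`, boron B9 bears two propyl groups, and its third bond runs to the methylene carbon C5. C5 carries two hydrogens and is bonded to the carbonyl carbon C1. Besides C5, C1 bears a methyl group and a double bond to the oxygen O8, which has no other substituent. The molecule is neutral and open-chain, with no ring anywhere in it. B9 and O8 are unbonded in the reactant, and the connection between them runs through C5 and C1. The reaction as drawn is `CCC[B:9](CCC)[CH2:5][C:1](C)=[O:8]>>CCC[B:9](CCC)[O:8][C:1](C)=[CH2:5]`. The step drawn here, read from left to right, is a 1,3-shift of boron from carbon to oxygen in an alpha-boryl ketone.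

Four bonds change in this step, all of them among the four labelled atoms of that chain and boron's oxygen partner. One bond forms, one breaks, and two change their order. B9-O8 is the new bond, and B9-C5 breaks. C5-C1 rises to a double bond, and C1-O8 drops to a single bond. No hydrogen changes its place: C5 carries its two hydrogens on both sides of the arrow, and the methyl group on C1 keeps its three. The two propyl groups stay on B9, and boron has three bonds on both sides. Reactant and product are isomers, and both are neutral. In the product `CCC[B:9](CCC)[O:8][C:1](C)=[CH2:5]`, boron is bonded through oxygen, and C5 is a terminal methylene end.

Barriers from the reactant at its lowest located minimum, in electronic energy, in the gas phase, on geometries optimised at B3LYP-D3(BJ)/def2-SVP. From B3LYP/def2-SVP to B3LYP-D3(BJ)/def2-SVP this step's barrier goes from 8.8 kcal/mol to 10.1 kcal/mol: by +1.3 kcal/mol. In its class, 41 steps computed alike, the same change comes to +0.9 kcal/mol in the median and to between +0.1 kcal/mol and +1.4 kcal/mol in eight of ten: this step lies inside that span. Add the class's median to a barrier at B3LYP/def2-SVP: in eight of ten or more of these steps the sum lay within 0.8 kcal/mol of the barrier at B3LYP-D3(BJ)/def2-SVP; on a next step of the class allow for as much. This step's own sum, 9.7 kcal/mol, misses its barrier at B3LYP-D3(BJ)/def2-SVP by 0.4 kcal/mol: within the allowance; taken as it is, the barrier at B3LYP/def2-SVP misses that at B3LYP-D3(BJ)/def2-SVP by 1.3 kcal/mol; this step is one of the 41 steps counted.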